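`COCc1ccc([C:4]#[N+:6][S-:3])cc1.Br[C:9]#[CH:2]>>COCc1ccc(-[c:4]2[n:6][s:3][cH:2][c:9]2Br)cc1`

`CCC(=O)c1ccc([C:4]#[N+:6][S-:3])cc1.Br[C:9]#[CH:2]>>CCC(=O)c1ccc(-[c:4]2[n:6][s:3][cH:2][c:9]2Br)cc1`

Each of the two reactions drawn here, read from left to right, is a 1,3-dipolar cycloaddition of a nitrile sulfide to an alkyne.

What stays the same in the methoxymethyl member and the propanoyl member is the whole reacting core. The alkyne in both is bromoethyne, with bromine on C9 and hydrogen on C2. The other reactant in both is an aryl nitrile sulfide: C4 is triply bonded to the positively charged N6, which is singly bonded to the negatively charged S3. C4 also carries a benzene ring, substituted at two opposite ring carbons. Two bonds form in each reaction, C4-C9 and S3-C2, and none breaks as drawn. C4-N6 and C9-C2, both drawn as triple bonds in the reactants, appear as ring bonds in the product.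

The one group that is changed stands on the benzene ring, at the carbon para to the ring carbon that bears C4. In the methoxymethyl member, that position carries a methylene group linked through oxygen to a methyl group. In the propanoyl member, it carries a carbonyl group whose carbon is attached to the ring and to an ethyl chain. This group therefore stands neither on a reacting atom nor next to one; the benzene ring lies between it and C4.

Each product is an isothiazole, a five-membered ring with the para-substituted aryl group attached. Around this ring run C4, N6, S3, C2 and C9, with the aryl group on C4, bromine on C9 and hydrogen on C2.

Which barrier is the lower is said only for gaps over 1.0 kcal/mol; all barriers here are electronic energies from one level, B3LYP-D3(BJ)/def2-SVP; the geometries come from the gas phase for both media; both members' barriers are counted from the separated molecules.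

The barriers in the gas phase are 7.6 kcal/mol for the methoxymethyl member and 9.2 kcal/mol for the propanoyl member: the two lie 1.6 kcal/mol apart, and the methoxymethyl member has the lower barrier.

In a conductor-like polarizable continuum model of acetonitrile the calculation gives 9.9 kcal/mol for the methoxymethyl member and 11.3 kcal/mol for the propanoyl member; between the two lies a gap of 1.4 kcal/mol, the methoxymethyl member being the lower.

With the change of medium the methoxymethyl member's barrier moves by +2.3 kcal/mol and the propanoyl member's by +2.1 kcal/mol; with its sign, as the propanoyl member's barrier less the methoxymethyl member's, the gap reads +1.6 kcal/mol and then +1.4 kcal/mol: a move of 0.2 kcal/mol.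

Taking the counted pairs of the class together, 343 pairs of 273 reactions, barriers move by 2.4 kcal/mol in the median, gaps by 0.2 kcal/mol, each taken without its sign; in eight of ten pairs the gap moves by 0.6 kcal/mol at most; where the gap is called in the gas phase, in 116 pairs, the order holds in the conductor-like model of acetonitrile in 87, turns in none and is too close to call in 29; the count takes in this pair too.

For a further pair of this class, the estimate of the gap in the conductor-like model of acetonitrile is the gap in the gas phase, to within 0.6 kcal/mol in eight cases of ten; against a gap's 0.2 kcal/mol, a barrier's own median move is 2.4 kcal/mol: twice as much or more; the 0.6 kcal/mol comes from the spread of the gaps' moves and says nothing of the error of the continuum model.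

This pair's own move of the gap, 0.2 kcal/mol, lies within the 0.6 kcal/mol that covers eight cases of ten; the methoxymethyl member has the lower barrier in the gas phase and in the conductor-like model of acetonitrile alike: the order holds.

How often such an estimate holds was counted on some computed cases of the class; for further cases it may hold less often.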